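`[H]/N=[C:1](/C)[C:4](O)(N=C)/[C-:8]=[O+:2]/[H]`

Which bonds have to be made and broken, and among which of C1, C4, C8 and O2, can be read from the drawn step `[H]/N=[C:1](/C)[C:4](O)(N=C)/[C-:8]=[O+:2]/[H]>>[H]/N=[C:1](C)\[C:8]([OH:2])=[C:4](\O)N=C`. This step is classed by the bonds that change in it: a carbon-carbon bond forms, a carbon-carbon bond breaks, a carbon-carbon single bond becomes a double bond and a carbon-oxygen double bond becomes a single bond; the other members are steps that start from one molecule, taken from a public data set and computed anew, that share this pattern. Membership goes by the changing bonds and by which of them share an atom, not by what else the molecule bears; the largest member has 10 non-hydrogen atoms.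

The reactant `[H]/N=[C:1](/C)[C:4](O)(/[C-:8]=[O+:2]/[H])N=C` is an open-chain molecule built round C4, a saturated carbon with four non-hydrogen neighbours: a hydroxyl oxygen, the nitrogen of an imine group that ends in a methylene, C1 and C8. C1 is an imine carbon, joined to C4, to a methyl group and by a double bond to a nitrogen that bears hydrogen. C8 has two neighbours, C4 and O2; it is drawn with a formal negative charge and a double bond to O2, and O2 carries a formal positive charge and a hydrogen. The C4-C1 bond breaks and the C8-C1 bond forms. The C8-O2 bond drops to a single bond and the C4-C8 bond rises to a double bond. At the saddle point C1, C4 and C8 form a three-membered ring, with O2 outside it. The product `[H]/N=[C:1](C)\[C:8]([OH:2])=[C:4](\O)N=C` has no formal charge as drawn, and what is new in it is a carbon-carbon double bond with a hydroxyl group at each end, with the imine carbon C1 on C8 and the imine nitrogen on C4.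

On geometries from B3LYP-D3(BJ)/def2-SVP throughout: electronic energies in the gas phase, with barriers from the minimum at the reactant end of the path. From B3LYP/def2-SVP to B3LYP-D3(BJ)/def2-SVP this step's barrier goes from 12.0 kcal/mol to 12.1 kcal/mol: by +0.1 kcal/mol. Over 62 steps of the class, computed alike, that change has a median of +0.1 kcal/mol; its middle eight tenths run from -0.1 kcal/mol to +0.5 kcal/mol: this step lies inside that span. A small median move, +0.1 kcal/mol: the allowance is what to mind; take the barrier at B3LYP/def2-SVP of a next step computed alike and add the median of its class; the barrier at B3LYP-D3(BJ)/def2-SVP should lie within 0.4 kcal/mol of that: eight of ten or more of the counted steps lay inside. For this step the sum of 12.0 kcal/mol and the median is 12.1 kcal/mol; the barrier at B3LYP-D3(BJ)/def2-SVP is 12.1 kcal/mol, 0.0 kcal/mol away, within the allowance; without the median the distance is 0.1 kcal/mol. This step is one of the 62 steps counted.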